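`C[SiH:8](C)[C@@H:1]1[CH:2]=[CH:7][CH:9]=[C:3]1Cl`

The dimethylsilyl group sits on C1, a ring carbon that also carries one hydrogen, and the neighbouring ring carbon C3 carries the chlorine. The other ring neighbour of C1 is C2, which bears one hydrogen and no other group. The step as drawn is `C[SiH:8](C)[C@@H:1]1[CH:2]=[CH:7][CH:9]=[C:3]1Cl>>C[SiH:8](C)[C@H:2]1[CH:1]=[C:3](Cl)[CH:9]=[CH:7]1`.

What does the reactant ring look like? Five carbons make up the ring, and going round it they are C1, C2, C7, C9 and C3. C1 is the one ring carbon with four single bonds. The two double bonds are C2-C7 and C9-C3, and the single bond between them is C7-C9. The chlorine therefore stands on a doubly bonded carbon.

Where does the silicon end up? On the right of the arrow, Si8 stands on C2, the neighbour of C1 that carries no chlorine. The group has shifted by one ring position: Si8-C2 forms and Si8-C1 breaks in the same step. The two methyl groups and the hydrogen on Si8 stay where they are, and C1 and C2 each keep their hydrogen.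

What becomes of the double bonds? C1-C3 rises to a double bond and C7-C9 rises to a double bond, while C2-C7 drops to a single bond and C9-C3 drops to a single bond. C2 is now the ring carbon with four single bonds. C3 keeps its chlorine and shares its double bond with C1.

How high is the barrier to this shift, and how far does it differ from one setting to another?

No structure was relaxed in a solvent: each number there rests on single points at the gas-phase geometries and is set against the gas phase; energies are electronic, at B3LYP-D3(BJ)/def2-SVP, the barrier counted from the minimum at the reactant end of the path; 0.5 kcal/mol or less counts as about the same. The calculation gives the shift from C1 to C2 a barrier of 15.6 kcal/mol in the gas phase. The conductor-like model lowers the barrier by 0.8 kcal/mol in acetonitrile and lowers it by 0.4 kcal/mol in toluene: the second counts as about the same as in the gas phase. SMD lowers the barrier by 0.9 kcal/mol in acetonitrile and lowers it by 0.5 kcal/mol in toluene: the second counts as about the same as in the gas phase. Which of the two continuum models is used, the conductor-like one or SMD, moves the barrier by no more than 0.5 kcal/mol for either solvent.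

What do the atoms of the step carry at the saddle point? The charges are IAO charges. As drawn, the labelled atoms are Si8, the silicon of the dimethylsilyl group, and the five ring carbons C1, C2, C3, C7 and C9, at which Si8-C2 forms, Si8-C1 breaks, C1-C3 and C7-C9 each rise to a double bond, and C2-C7 and C9-C3 each drop to a single bond. The labelled atoms bear about as much charge, whatever its sign, at the transition state as at the reactant end of the path. In every 100 steps computed alike whose labelled atoms bear about as much charge, signs aside, at the transition state, acetonitrile in the conductor-like model lowers the barrier in 48, raises it in 17 and leaves it about the same in 35: this step belongs to the 48 with the lower barrier; in SMD acetonitrile lowers this step's barrier.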